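How high is the barrier for this step, and how far does the number differ from one level of theory to another?

Let us start with the drawing, before any energy: `C[CH:6](C)[OH:1].CC(O)[N:3](C)C>>C[CH2:6]C.CC(O)[N+:3](C)(C)[O-:1]`. On the left, C6 carries two methyl groups, one hydrogen and O1, and O1 carries H1. In the partner molecule, N3 carries two methyl groups and a carbon that bears a hydroxyl group and a methyl group. That carbon and its hydroxyl group appear unchanged on the right. Four bonds change. N3-O1 forms and C6-H1 forms. O1-H1 breaks and C6-O1 breaks. On the right, N3 has a positive formal charge and O1 a negative one, and C6 now holds two methyl groups and two hydrogens.

The saddle point between these two sides and the minima on both sides of it were optimised at B3LYP-D3(BJ)/def2-SVP. Every other level you meet here is a single point on those structures: the energy is evaluated anew, and the atoms stay where they are. In a name with a double slash, the part on the left gives the energy and the part on the right gives the geometry. That leaves three questions. How high is the saddle point at the level of its own geometry? What do the other levels give for the same saddle point? And how many kilocalories separate each of them from the level of the geometry?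

Unless something else is named, an energy here is an electronic energy at B3LYP-D3(BJ)/def2-SVP in the gas phase, and a barrier is counted from the separated molecules. The calculation gives this saddle point a barrier of 84.1 kcal/mol in electronic energy above the separated molecules at B3LYP-D3(BJ)/def2-SVP in the gas phase. Now read the names of the levels one after another. The next single point yields a barrier of 87.8 kcal/mol in electronic energy above the separated molecules at B3LYP/def2-SVP//B3LYP-D3(BJ)/def2-SVP in the gas phase. With another functional and another basis set, the last single point yields a barrier of 94.1 kcal/mol in electronic energy above the separated molecules at ωB97M-V/def2-TZVP//B3LYP-D3(BJ)/def2-SVP in the gas phase.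

The two sides of the step have an energy gap of their own, and we can ask for it in the same order. The optimisation level gives a reaction energy of 37.4 kcal/mol in electronic energy between the separate, relaxed molecules of the two sides at B3LYP-D3(BJ)/def2-SVP in the gas phase. The next single point yields a reaction energy of 38.5 kcal/mol in electronic energy between the separate, relaxed molecules of the two sides at B3LYP/def2-SVP//B3LYP-D3(BJ)/def2-SVP in the gas phase. The last one yields a reaction energy of 38.2 kcal/mol in electronic energy between the separate, relaxed molecules of the two sides at ωB97M-V/def2-TZVP//B3LYP-D3(BJ)/def2-SVP in the gas phase.

Now set each single-point barrier against the barrier from the level of the geometry, keeping that order. Going from B3LYP-D3(BJ)/def2-SVP to B3LYP/def2-SVP//B3LYP-D3(BJ)/def2-SVP, in electronic energy in the gas phase, raises the barrier, counted from the separated molecules, by 3.7 kcal/mol. And going from B3LYP-D3(BJ)/def2-SVP to ωB97M-V/def2-TZVP//B3LYP-D3(BJ)/def2-SVP, in electronic energy in the gas phase, raises the barrier, counted from the separated molecules, by 9.9 kcal/mol.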